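`N#C[C:2]#[N+:7][O-:6].C[C:8](C)=[CH:5]C=O>>C[C:8]1(C)[C:2](C#N)=[N:7][O:6][C@H:5]1C=O`

`N#C[C:2]#[N+:7][O-:6].CC(=O)O[CH:5]=[C:8](C)C>>CC(=O)O[C@H:5]1[O:6][N:7]=[C:2](C#N)[C:8]1(C)C`

Read from left to right, both reactions drawn here are of one class: each is a 1,3-dipolar cycloaddition of a nitrile oxide to an alkene.

One thing differs between the two drawings: the group on C5. The formyl member has a formyl group there, joined through its carbon; the acetoxy member has an acetoxy group there, joined through its oxygen. The partner in the formyl member is an unsaturated aldehyde, and the partner in the acetoxy member is an enol ester. Everything else is shared. The nitrile oxide in both is a short chain: C2 is triply bonded to N7, N7 carries a formal plus charge and is bonded to O6, and O6 carries a formal minus charge. C2 also bears a cyano group. In each alkene, C8 is double-bonded to C5, C8 bears two methyl groups, and C5 bears one hydrogen beside the changed group. Two bonds form: C2-C8 and O6-C5. No bond breaks. C8-C5 drops to a single bond, and C2-N7, triple as drawn in the nitrile oxide, is double in the product. The changed group sits directly on a reacting atom, the C5 that takes up the new bond to O6. Each product is a five-membered ring of C2, N7, O6, C5 and C8, with the cyano group on C2, the two methyl groups on C8, and the formyl or acetoxy group on C5.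

The energies in both media rest on the geometries optimised in the gas phase; either member's barrier starts from the separated molecules; electronic energy and the level B3LYP-D3(BJ)/def2-SVP apply to every barrier here; which barrier is the lower is said only for gaps over 1.0 kcal/mol.

In the gas phase one finds a barrier of 10.9 kcal/mol for the formyl member and of 9.5 kcal/mol for the acetoxy member; between the two lies a gap of 1.4 kcal/mol, the acetoxy member being the lower.

The barriers in a conductor-like polarizable continuum model of toluene are 11.5 kcal/mol for the formyl member and 9.9 kcal/mol for the acetoxy member: the acetoxy member has the lower barrier, by 1.6 kcal/mol.

Between the gas phase and the conductor-like model of toluene the two barriers move by +0.6 kcal/mol (the formyl member) and +0.4 kcal/mol (the acetoxy member); the gap between the two, counted as the acetoxy member's barrier less the formyl member's, changes from -1.4 kcal/mol to -1.6 kcal/mol, by 0.2 kcal/mol.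

Across 781 counted pairs of 884 reactions in this class, 0.9 kcal/mol is the median size of a barrier's move and 0.2 kcal/mol that of a gap's; eight of ten gaps move by 0.4 kcal/mol or less; 445 of the pairs have a gap that is called in the gas phase: in the conductor-like model of toluene the order is kept in 420 of these, turned round in none and too close to call in 25; the count takes in this pair too.

For a further pair of this class, what the gap is in the gas phase serves as the estimate in the conductor-like model of toluene, and eight of ten stay within 0.4 kcal/mol of that; against a gap's 0.2 kcal/mol, a barrier's own median move is 0.9 kcal/mol: twice as much or more; what is counted is what the change of medium does to a pair's gap, not the error of the continuum model.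

This pair's own move of the gap, 0.2 kcal/mol, lies within the 0.4 kcal/mol that covers eight cases of ten; the pair's order holds: the acetoxy member has the lower barrier in the gas phase and in the conductor-like model of toluene.

How often such an estimate holds was counted on some computed cases of the class; for further cases it may hold less often.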